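The reactant `O=[C:2]1CC[C:4](O)([CH2:6]O)[O:3]1` is a five-membered ring. The ring oxygen O3 is bonded to two ring carbons, C2 and C4. C2 carries a doubly bonded oxygen outside the ring. C4 carries a hydroxyl group and the hydroxymethyl carbon C6, and two methylene groups close the ring between C2 and C4. The product `O=[C:2](CC[C:4](O)=[O:3])[CH2:6]O` is an open chain. In it C6 stands on C2, and O3 is drawn doubly bonded to C4, which keeps its hydroxyl group. Setting the two drawings side by side gives the list of changes. C6-C2 forms. C6-C4 breaks. C2-O3 breaks, which opens the ring. C4-O3 rises to a double bond. The four reacting atoms C2, O3, C4 and C6 make up a ring of four atoms at the saddle point.

What would one expect from the structures alone? The forecaster pictured the hydroxymethyl carbon bridging its old and its new carbon partner at the saddle point. It reasoned that the lone pairs on the two oxygens of the hemiketal carbon would push electron density toward that carbon as the carbon-carbon bond loosens. The forecaster argued that this push would expel the ring oxygen from the acyl carbon, and that the acyl carbon would thereby become able to accept the migrating group. The forecaster mistakenly judged the carbon-oxygen bond to be the weaker partner of the two breaking bonds (in the reactant this acyl-oxygen bond is the stronger), so it expected that bond to be stretched more and to be further along in bond order. For the barrier, the forecaster thought of three bonds reorganising at once without outside help, and it expected some relief from the ring opening and from the acid and ketone groups of the product.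

Now the geometry of the saddle point. The calculation gives lengths of 2.24 Å for C6-C2 and 2.15 Å for C6-C4 and 1.89 Å for C2-O3 at the transition state. On the breaking carbon-carbon bond: the forecast of 2.00 Å for C6-C4 is 0.15 Å shorter than the calculated value and counts as a hit. On the breaking carbon-oxygen bond: the forecast of 2.05 Å for C2-O3 is 0.16 Å longer than the calculated value. Going by the calculated lengths, the guess that C2-O3 would be stretched more than C6-C4 did not hold.

Distances of different kinds of bond are hard to set against each other, and bond orders serve for that purpose. On their meaning: the charges are IAO charges and the bond orders are of Wiberg's kind, in the IAO basis, at B3LYP-D3(BJ)/def2-SVP on the data set's geometries. For the two breaking bonds the calculation finds that the bond order of C6-C4 at the transition state, 0.36, and that of C2-O3, 0.36, are about the same. Measured as shares of the whole change, C6-C4 has made 62% of its change in bond order at the transition state, and C2-O3 has made 65% of its change in bond order. On these two bonds: the blind forecast that C2-O3 would be further along than C6-C4 at the transition state stays open: the calculation does not settle it. The forming bond is the next to ask about, and here C6-C2 has made 29% of its change in bond order at the transition state. Among the carbon-carbon bonds, C6-C4 is further along than C6-C2 at the transition state. The bond between the hemiketal carbon and the ring oxygen shows a C4-O3 bond order of 1.29 at the transition state. Where does the charge sit in the four-membered ring? The calculation gives C6 with a charge of -0.22 e and O3 with a charge of -0.51 e, set between C4 with a charge of 0.48 e and C2 with a charge of 0.47 e. As for the position of the saddle point between the two sides, this is a central transition state.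

The remaining question is what this arrangement costs. For the energies, the level is B3LYP-D3/TZVP in the gas phase and the energies are given in electronic energy, unless something else is named; a barrier is counted from the reactant as the data set optimised it on its own. The saddle point and the energies, at B3LYP-D3/TZVP, come from the RGD1 data set, which assigned the saddle point to this reaction with a trained classifier and reports no path followed from it at a DFT level; ours, on the data set's geometries, are the bond orders and charges, at B3LYP-D3(BJ)/def2-SVP. The calculation gives a barrier of 78.9 kcal/mol in electronic energy at B3LYP-D3/TZVP in the gas phase (above the reactant as the data set optimised it on its own). On the height of the barrier: the blind forecast of 48.0 kcal/mol for the barrier in electronic energy at B3LYP-D3/TZVP in the gas phase (above the reactant as the data set optimised it on its own) lies 30.9 kcal/mol under the calculated value. For the ring and the open chain the calculation gives a reaction energy in electronic energy at B3LYP-D3/TZVP in the gas phase (between the molecules of the two sides, each as the data set optimised it on its own) that comes to -2.4 kcal/mol. For the back reaction it gives a reverse barrier in electronic energy at B3LYP-D3/TZVP in the gas phase (above the product as the data set optimised it on its own) that comes to 81.3 kcal/mol.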